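What can a forecaster see here, and what not? The structures and the bonds that change lie open: `C(OC(=O)C1=C(C)NC(=C(C1c1[c:9]([Cl:2])nc[nH]1)C(OCC1CCCCC1)=O)C)C1CCCCC1.C(CC)[NH2:4]>>CC1=C(C(OCC2CCCCC2)=O)C(c2[nH]cn[c:9]2[NH2+:4]CCC)C(C(OCC2CCCCC2)=O)=C(N1)C.[Cl-:2]`. No energy and no length from the calculation lies open. The substrate carries a five-membered ring with two nitrogens. One carbon of that ring, C9, bears Cl2. The propylamine brings N4. C9-N4 forms and C9-Cl2 breaks, and the product side shows N4 as a charged ammonium centre beside a chloride ion. As drawn, the step is an attack by a neutral amine on a heteroaryl carbon that bears chlorine.

From these structures alone, what should the climb cost? The forecaster judged the ring a poor partner for this attack. It reasoned that only the neighbouring imine-like nitrogen would activate C9. It argued that neutral partners would have to create separated charges, with electrostatic attraction as the only help. The forecaster expected a barrier far above that of an activated ring for these reasons.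

And how should the transition state look? The forecaster reasoned that chloride would have to leave for the ring to be restored, and that C9-Cl2 should be long there. It expected C9-N4 to be well developed and short, because a poor electrophile would require the amine to push in closely.

A height means nothing until its convention is fixed: barriers start from the two partners' complex, in gas-phase electronic energy, unless noted. The coordinates and energies are those of OrbMol v2, a neural network potential. The first thing to know is the height of the step. The calculation arrives at a barrier of 42.2 kcal/mol. The blind forecast of 48.0 kcal/mol for the barrier ended up 5.8 kcal/mol too high. The other energy to know is a reaction energy of -12.8 kcal/mol, between the minima at either end, the products staying together as an ion pair. One starting conformer lies behind the barrier.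

Next, what has happened to the two bonds at the saddle point? Two terms need a definition: bond orders (Wiberg) and charges stem from GFN2-xTB. The saddle point carries a C9-N4 bond order of 0.46 in the transition state and a C9-Cl2 bond order of 0.69. Has charge moved between the partners? The propylamine has given up charge at the transition state. In turn, the substrate has taken up charge at the transition state.

That leaves the lengths, and each needs a yardstick. For the new bond the yardstick is C9-N4 measuring 1.44 Å at the end of the path. The saddle point has C9-N4 at 1.83 Å in the transition state. The forecast of 1.65 Å for C9-N4 proved 0.18 Å too short. For the bond to chlorine the yardstick is C9-Cl2 measuring 1.72 Å at the path's reactant end. Against it stands C9-Cl2 measuring 1.98 Å at the saddle point. The forecast of 2.35 Å for C9-Cl2 proved 0.37 Å too long. The potential mimics ωB97M-V in def2-TZVPD. The energy of the saddle point was lowered by three tenths of a kcal/mol, to match DFT on related steps.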